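On the board we have an allyl cyanate: a cyanate group hangs through its oxygen on a methylene carbon, that carbon sits next to a trans double bond, and the other alkene end carries a cyanomethyl group. The product is an allyl isocyanate with a terminal vinyl group. `N#CC/[CH:4]=[CH:2]/[CH2:9][O:5][C:7]#[N:8]>>N#CC[C@@H:4]([CH:2]=[CH2:9])[N:8]=[C:7]=[O:5]` As drawn, N8-C4 forms and O5-C9 breaks, and the reacting atoms make a ring of six at the transition state.

Bond by bond, the Wiberg order (IAO basis, at B3LYP-D3(BJ)/def2-SVP) at the reactant end of the path, then at the transition state, then at the product end: N8-C4 0.00, 0.18, 0.97; O5-C9 0.85, 0.36, 0.00; C7-O5 1.18, 1.51, 1.90; C9-C2 1.04, 1.39, 1.97; N8-C7 2.75, 2.39, 1.97; C2-C4 1.91, 1.55, 1.00. O5-C9 is the link between the cyanate oxygen and the allylic methylene, N8-C4 the new link between the cyanate nitrogen and the alkene carbon beside the cyanomethyl group, and the calculation finds that at the transition state O5-C9, which breaks, has gone through 58% of its change in bond order, the most among the bonds that form or break, and N8-C4, which forms, through 18%, the least. A synchronicity of 1 would mean that the bonds that form or break (N8-C4 and O5-C9) have all gone through the same share of their change in bond order at the transition state; it is 0.48, and the bonds that only change their order are not counted in it.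

The IAO charges on the labelled atoms, at B3LYP-D3(BJ)/def2-SVP, in e, again at the reactant end of the path, the transition state and the product end: N8 -0.31, -0.41, -0.33; C7 0.29, 0.36, 0.51; O5 -0.29, -0.37, -0.35; C9 -0.04, -0.10, -0.27; C2 -0.16, -0.17, -0.14; C4 -0.09, 0.01, 0.03. C4 is the alkene carbon that bears the cyanomethyl group and becomes the stereocentre holding the isocyanate nitrogen, and we see that on the way to the transition state C4 has become more positive by 0.10 e: the largest such shift among the labelled atoms. Of the whole shift in charge on the labelled atoms about half lies before the transition state. At that same carbon two of the changing bonds end, the alkene bond C2-C4 and the contact to N8. Added up over the changing bonds that end at one atom, the Wiberg orders at the reactant end of the path, at the transition state and at the product end come to: C4 (N8-C4 and C2-C4): 1.91, 1.73, 1.97, lowest at the transition state.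

For the passage of the cyanate group from the oxygen-bound methylene to the nitrogen-bound carbon, we get a barrier in electronic energy above the reactant at its lowest located minimum at ωB97M-V/def2-TZVP//B3LYP-D3(BJ)/def2-SVP in the gas phase that comes to 18.3 kcal/mol.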